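In `C=[C:2]1O[C:5](C)=[C:4](C)[C:8]1=[O:6]>>C=[C:2]1O[C@@:5]1(C)[C:4](C)=[C:8]=[O:6]`, the bond to be made is C2-C5 and the bond to be broken is C8-C2. The steps classed with this one are steps that start from one molecule, taken from two public data sets and computed anew; they share one pattern of bonds with it: a carbon-carbon bond forms, a carbon-carbon bond breaks, a carbon-carbon single bond becomes a double bond and a carbon-carbon double bond becomes a single bond. The class takes in which changing bonds share an atom and leaves out all else in a structure; in size the members go up to 10 non-hydrogen atoms. The reactant is one neutral molecule built on a five-membered ring, which runs from C2 through the ring oxygen to C5, on to C4 and C8, and back to C2. C2 carries an exocyclic methylene group and is bonded to the ring oxygen and to C8. C5 is bonded to the ring oxygen and bears a methyl group, and a double bond joins it to C4, which bears another methyl group. C8 is the carbonyl carbon of the ring, with O6 as its oxygen. In the step, C5-C4 drops to a single bond and C8-C4 rises to a double bond. At the saddle point, four of the five labelled atoms form a ring, and the other labelled atom lies outside it. New in the product is a three-membered ring of C2, C5 and the oxygen, with a stereocentre at C5, which bears its methyl group and C4. Attached there is a ketene unit, in which C4 is double-bonded to C8 and C8 to O6. The two barriers are taken from the minimum at the reactant end of the path; one level serves throughout, B3LYP-D3(BJ)/def2-SVP in the gas phase, for geometries and harmonic frequencies too; in this class one molecule passes through the saddle point. No vibration is ever at rest; what all of them keep at absolute zero is the zero-point energy, and its change enters the barrier. In electronic energy the barrier is 88.0 kcal/mol, with zero-point energy 84.7 kcal/mol: this step's correction comes to -3.3 kcal/mol. The class is counted over 812 steps: their median correction is -2.6 kcal/mol, and four in five of them fall between -3.5 kcal/mol and -1.4 kcal/mol; the step told here lies inside that range. Taking 2.6 kcal/mol off the electronic barrier of each of these steps gave the one with zero-point energy to within 1.2 kcal/mol in at least four cases in five: the margin to keep. On this step the rule predicts 85.4 kcal/mol, the calculation finds 84.7 kcal/mol, 0.7 kcal/mol away, inside the margin.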